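Two bonds have to be made in `C1CC1[N+:5](=[CH2:8])[O-:1].CCS(=O)(=O)[C:9]#[N:7]>>CCS(=O)(=O)[C:9]1=[N:7][CH2:8][N:5](C2CC2)[O:1]1`: C8-N7 forms between the methylene carbon of one molecule and the cyano nitrogen of the other, and O1-C9 forms between the oxygen of the first and the cyano carbon of the second; C8-N5 drops to a single bond, and N7-C9 goes from a triple to a double bond. The first molecule is a nitrone. Its C8, a methylene end carrying two hydrogens, is doubly bonded to N5, and N5, with a formal positive charge, is singly bonded to O1, with a formal negative charge. The third substituent on N5 is a cyclopropyl group, attached through one of its ring carbons. The second molecule is a sulfonyl cyanide. N7 is its terminal atom and bears no substituent, and the remaining bond of C9 goes to a sulfur that bears two oxygens and an ethyl group. The product carries one new five-membered ring and no formal charges. In that ring C8 stands between N5 and N7, and C9 carries O1 beside the sulfur. The numbers of 32 reactions of our own computing, each, as drawn, a 1,3-dipolar cycloaddition of a nitrone to a nitrile, stand together on a card (a summary in numbers, counted over reactions of one class) of this reaction's class; they all pair a nitrone with a cyanoformate ester, a carbamoyl cyanide, a sulfonyl cyanide or an N,N-disubstituted cyanamide. The level is ωB97M-V/def2-TZVP//B3LYP-D3(BJ)/def2-SVP in the gas phase, the energies are electronic, and a barrier counts from the separated molecules. The card's barriers: median 7.8 kcal/mol; eight in ten from 3.2 kcal/mol to 12.9 kcal/mol. The card checks itself: one member is left out and estimated by the median of the rest, and so each in turn; the mean miss is 3.6 kcal/mol, and 19% of the members are met within two kcal/mol. This reaction's own estimate, made without it, is 8.3 kcal/mol. This reaction's calculated barrier is 4.9 kcal/mol. Against the card's middle eight tenths this barrier lies inside the span. The estimate stands 3.4 kcal/mol too high, which is about as large as the 3.6 kcal/mol that the card errs by on the mean. At the saddle point, C8-N7 measures 1.98 Å to 2.14 Å in eight of ten of the card's reactions, 2.07 Å by the card's estimate and 2.05 Å in the calculation; O1-C9 measures 1.76 Å to 1.98 Å in eight of ten of the card's reactions, 1.83 Å by the card's estimate and 1.81 Å in the calculation.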